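`CC(C)[C:8]1=[CH:4][CH:9]=[CH:7][C@H:1]1[SiH3:2]`

Two bonds have to change at the silicon on our board: Si2-C7 has to form and Si2-C1 has to break, in `CC(C)[C:8]1=[CH:4][CH:9]=[CH:7][C@H:1]1[SiH3:2]>>CC(C)[C:8]1=[CH:1][C@H:7]([SiH3:2])[CH:9]=[CH:4]1`. As drawn, from left to right, this step is a [1,5]-sigmatropic shift of a silyl group around a cyclopentadiene ring.

Let us read the drawing slowly, atom by atom. The reactant has a ring of five carbons. C1 carries the silyl group and one hydrogen, and its ring neighbours are C7 and C8. C8 carries the isopropyl group. C4 and C9 complete the ring, and each of them carries one hydrogen, as does C7. So silicon has to travel from C1 to the neighbouring ring atom C7, and the isopropyl group stays on C8 throughout. The silyl group keeps its three hydrogens on both sides of the arrow. The drawn double bonds have to shift as well. On the left, C4-C8 and C7-C9 are drawn double while C1-C8 and C9-C4 are drawn single; on the right we find the reverse. In the product, C7 is the ring carbon with the silyl group and one hydrogen, and C1 is double-bonded to C8.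

We need two conventions for what comes next. By bond order is meant the Wiberg bond order in the IAO basis, by charge the IAO charge. Unless something else is named, an energy here is an electronic energy at B3LYP-D3(BJ)/def2-SVP in the gas phase and a barrier is counted from the minimum at the reactant end of the path.

Now we walk from the reactant end, and our eyes go to Si2-C7 and Si2-C1, the two bonds we began with. The point at 1% of the stretch of the path in which the bonds change has an electronic energy at B3LYP-D3(BJ)/def2-SVP in the gas phase of 2.4 kcal/mol above the minimum at the reactant end of the path, with 2.55 Å for Si2-C7 (bond order 0.08), 1.94 Å for Si2-C1 (0.79).

The way from C1 to C7 passes a transition state. Where does the transition state lie? The transition state lies at 46% of the stretch of the path in which the bonds change. What are the distances from Si2 to C7 and to C1 there? The point at 46% of the stretch of the path in which the bonds change has an electronic energy at B3LYP-D3(BJ)/def2-SVP in the gas phase of 13.6 kcal/mol above the minimum at the reactant end of the path, with 2.14 Å for Si2-C7 (bond order 0.44), 2.14 Å for Si2-C1 (0.43). How high is the barrier for this step? The calculation gives a barrier of 13.6 kcal/mol above the minimum at the reactant end of the path, in electronic energy at B3LYP-D3(BJ)/def2-SVP in the gas phase. Beside it we write a barrier of 12.0 kcal/mol above the minimum at the reactant end of the path, in electronic energy at ωB97M-V/def2-TZVP//B3LYP-D3(BJ)/def2-SVP in the gas phase. How far have the two bonds travelled in bond order at this saddle point? The two forming and breaking bonds have made 51% of their change in bond order at the transition state, on average: by that measure (under 40% early, over 60% late) it is central; where it lies on the way, in per cent of the stretch, is another measure. Along the path the bonds change in one stage.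

Now we go back to Si2-C7 and Si2-C1 on the other side of the saddle point. The point at 100% of the stretch of the path in which the bonds change has an electronic energy at B3LYP-D3(BJ)/def2-SVP in the gas phase of 2.2 kcal/mol above the minimum at the reactant end of the path, with 1.94 Å for Si2-C7 (bond order 0.78), 2.58 Å for Si2-C1 (0.07). The point at 100% of that stretch is not the path's end: its energy stands 3.1 kcal/mol above the minimum at the product end of the path. The step has a -0.9 kcal/mol reaction energy between the minima at the two ends of the path, in electronic energy at B3LYP-D3(BJ)/def2-SVP in the gas phase.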